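How high is the barrier of the step `C[C@@H]1C[N@@+:5]([CH2:1][CH:3]=[CH2:8])([O-:9])CCN1c1nc(Nc2cc(C(C)(C)C)[nH]n2)c2ccccc2n1>>[N:5]1(C[C@H](N(c2nc3ccccc3c(n2)Nc2cc(C(C)(C)C)[nH]n2)CC1)C)[O:9][CH2:8][CH:3]=[CH2:1]`, and how long are its two changing bonds at the saddle point?

The forecaster reasoned at sight of these structures that the charge-separated reactant would collapse to a neutral product. The reaction is a [2,3]-sigmatropic shift of an N-allyl amine oxide. Let us read the drawing with care. In the reactant N5 carries a formal positive charge and O9 a formal negative charge. N5 is a member of the ring and bears both O9 and the allyl group through C1. The double bond of that group lies between C3 and C8. C8-O9 forms and C1-N5 breaks. C8-C3 becomes a single bond, and C3-C1 becomes a double bond. In the product O9 is bonded to N5 and to C8, and neither atom carries a formal charge.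

The forecaster argued that a weak bond between the quaternary nitrogen and the allylic carbon would be traded for a strong carbon-oxygen bond. It reasoned that this driving force should ease the barrier, along with the high-lying oxygen lone pairs and the allyl stabilisation of the breaking bond. In the gas phase the oxide oxygen should stay highly nucleophilic, and that too should ease the barrier. Against this, the forecaster expected that holding the allyl group in a folded arrangement would cost some energy. The forecaster judged the piperazine ring and its distant aryl substituent to be spectators.

The forecaster reasoned that cleavage of the weak, polarised C1-N5 bond would come first, and that this bond should be substantially stretched at the saddle point. The forecaster expected an early transition state with a long C8-O9 bond. The compact array of atoms should keep the two ends of that bond from lying very far apart.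

The origin of both energies and geometries is OrbMol v2 (a neural network potential). Counting starts at the starting minimum, in gas-phase electronic energy. For the whole step, the computation shows a reaction energy that comes to -10.4 kcal/mol from start to end of the path. This step has a barrier that comes to 22.6 kcal/mol. The blind guess of 15.0 kcal/mol for the barrier turned out 7.6 kcal/mol too low. A single starting conformer lies behind the barrier.

The Wiberg bond orders were taken from GFN2-xTB. At the saddle point the allyl group shows a C3-C1 bond order of 1.47 at the transition state and a C8-C3 bond order of 1.38. The two bonds drawn as forming and breaking show a C8-O9 bond order of 0.50 and a C1-N5 bond order of 0.39.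

For the bond that breaks, the reactant has C1-N5 measuring 1.51 Å at the reactant end of the path, and the saddle point has a C1-N5 distance of 1.93 Å at the saddle point. The forecast of 1.98 Å for C1-N5 turned out 0.05 Å too long. For the bond that forms, the product shows C8-O9 at 1.42 Å at the end of the path, and the saddle point shows a C8-O9 distance of 1.86 Å at the transition state. The forecast of 2.15 Å for C8-O9 came out 0.29 Å too long. The potential was built to copy ωB97M-V in def2-TZVPD. To agree with DFT on similar steps, the energy of the saddle point was lowered by three tenths of a kcal/mol.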